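Seeing `COC[C:4](COC)=[S+:7][O-:3].FC(F)(F)[C:8]#[CH:6]>>COC[C:4]1(COC)[S:7][O:3][CH:6]=[C:8]1C(F)(F)F`, the forecaster thought that O3 would be the nucleophilic end of the left-hand molecule.

The step drawn here, read from left to right, is a 1,3-dipolar cycloaddition of a sulfine (a thiocarbonyl oxide) to an alkyne. Partner A is `COC[C:4](COC)=[S+:7][O-:3]`, which bears O3, C4 and S7, and partner B is `[CH:6]#[C:8]C(F)(F)F`, which bears C6 and C8.

The forecaster reasoned that the trifluoromethyl group would make the terminal carbon C6 the electrophilic site. Bonding there should place developing negative character on C8, next to that group. O3-C6 was thought to link the best donor to the best acceptor, and it should be well advanced at the transition state. C4 bears two methoxymethyl groups and C8 bears the trifluoromethyl group. The forecaster reasoned that these two substituted centres would approach reluctantly. It expected C4-C8 to stay clearly the longer of the two forming bonds at the transition state.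

For the barrier, the forecaster judged that the sulfine would be a moderately reactive dipole and that the withdrawing group would activate the alkyne. It reasoned that the linear alkyne would have to bend and that the substituents would add a cost in the forming carbon-carbon bond. The forecaster inferred a figure for the barrier from these opposing points. It also reasoned that both new bonds would still be long at the saddle point and that the reactant pi systems would be only partly disrupted. It concluded that the transition state would be central.

What has to be known to test all this? To begin, how many stages does the path have? The path runs in one stage, with a single imaginary frequency of 388i cm-1.

Next, what are the distances at the saddle point? On the oxygen side, the optimised structure has an O3-C6 distance of 2.01 Å at the transition state. The forecast of 2.05 Å for O3-C6 is 0.04 Å longer than the calculated value and counts as a hit. The path ends with an O3-C6 distance of 1.33 Å at the product end of the path.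

And the carbon-carbon contact? The same structure has a C4-C8 distance of 2.40 Å at the transition state. The forecast of 2.35 Å for C4-C8 is 0.05 Å shorter than the calculated value and counts as a hit. The path ends with a C4-C8 distance of 1.52 Å at the product end of the path.

How much bond do such distances amount to? Here bond orders are Wiberg bond orders in the IAO basis and charges are IAO charges, at B3LYP-D3(BJ)/def2-SVP. The saddle point carries O3-C6 with a bond order of 0.36 at the transition state and C4-C8 with a bond order of 0.25. The other three reacting bonds show C4-S7 with a bond order of 1.37, C8-C6 with a bond order of 2.46 and S7-O3 with a bond order of 1.12.

How far has each forming bond come? O3-C6 stands at 30% of its change in bond order, while C4-C8 stands at 25% of its change in bond order. On average the two forming bonds stand at 28% of their change in bond order. The blind forecast that the transition state would be central does not hold: this is an early transition state.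

Which pair of frontier orbitals lies closer? The gap from the HOMO of partner A to the LUMO of partner B at B3LYP-D3(BJ)/def2-SVP, 6.4 eV, is smaller than the gap from the HOMO of partner B to the LUMO of partner A at B3LYP-D3(BJ)/def2-SVP, 6.7 eV.

Then comes the question of cost. Energies are given in free energy (low modes after Grimme, 1 M) at ωB97M-V/def2-TZVP//B3LYP-D3(BJ)/def2-SVP in the gas phase, unless something else is named, and a barrier is counted from the complex of the two partners. What does reaching the saddle point demand of each molecule? The electronic distortion energy of partner A at B3LYP-D3(BJ)/def2-SVP in the gas phase, 10.9 kcal/mol, and that of partner B, 11.7 kcal/mol, are about the same. Set against this cost stands an electronic interaction energy of -18.5 kcal/mol between the two distorted partners at the transition state at B3LYP-D3(BJ)/def2-SVP in the gas phase.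

What is the balance of the whole step? The calculation puts it at a -47.8 kcal/mol reaction energy in free energy (low modes after Grimme, 1 M) between the minima at the two ends of the path at ωB97M-V/def2-TZVP//B3LYP-D3(BJ)/def2-SVP in the gas phase.

The last thing to ask is how high the barrier from the complex stands, and whether the answer moves with the method. The barrier in free energy (low modes after Grimme, 1 M) above the complex of the two partners in the gas phase, always with the saddle point and the minima on both sides as optimised at B3LYP-D3(BJ)/def2-SVP, comes to 16.7 kcal/mol at B3LYP-D3(BJ)/def2-SVP, 20.3 kcal/mol at M06-2X/6-311+G(d,p), 25.0 kcal/mol at M06-2X/def2-TZVP, 22.4 kcal/mol at ωB97X-D/6-311+G(d,p) and 24.3 kcal/mol at ωB97M-V/def2-TZVP. The blind forecast of 22.0 kcal/mol for the barrier in free energy (low modes after Grimme, 1 M) above the complex of the two partners at ωB97M-V/def2-TZVP//B3LYP-D3(BJ)/def2-SVP in the gas phase lies 2.3 kcal/mol under the calculated value.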